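What happens to the bonds when this small oxygen ring opens, and what barrier does the calculation find for it?

Begin with what the drawing offers: `CC(C)O[C@H:8]1[CH:3]=[C:5](C)[O:6]1>>CC(C)O/[CH:8]=[CH:3]/[C:5](C)=[O:6]`. C8 carries the isopropoxy group, joined through its oxygen, and one hydrogen, and it is a stereocentre with its configuration drawn. C3, the neighbour of C8, carries one hydrogen. C5 carries a methyl group. O6 bears two ring bonds, one to C5 and one to C8. As drawn, from left to right, this step is a four-electron ring opening of a 2H-oxete.

Now read the reactant, `C[C:5]1=[CH:3][C@H:8](OC(C)C)[O:6]1`, around its ring. The ring has four members: O6, C8, C3 and C5. It holds one double bond, between C3 and C5. C8 is the one ring carbon bonded to two oxygens, O6 and the oxygen of the isopropoxy group.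

Now take the changes one at a time. O6-C8 breaks, and this is the one bond in the step that is lost outright. With it the ring is gone. No new connection between atoms forms in this step: the three remaining changes are changes of bond order along the chain that is left. O6-C5 rises to a double bond. C3-C8 rises to a double bond. C5-C3 drops to a single bond. No hydrogen changes its place, and the isopropoxy and methyl groups stay on the carbons that held them.

The product, `C[C:5](=[O:6])/[CH:3]=[CH:8]/OC(C)C`, is an open chain with two new double bonds: C5 is now a ketone carbon with O6 as its carbonyl oxygen, and C8 is now a doubly bonded carbon, drawn trans across its bond to C3, with the isopropoxy group on it.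

Both barriers count from the reactant at its lowest located minimum, at B3LYP-D3(BJ)/def2-SVP in the gas phase, with geometries and harmonic frequencies of that level; in this class one molecule passes through the saddle point. The energy that vibrations keep at absolute zero, the zero-point energy, differs between starting point and saddle point: that difference is added. 10.0 kcal/mol in electronic energy, 8.8 kcal/mol with zero-point energy: a correction of -1.2 kcal/mol. In the 212 reactions counted for this class the median correction is -1.8 kcal/mol, four in five from -2.0 kcal/mol to -1.3 kcal/mol. For a further reaction of the class: its electronic barrier less 1.8 kcal/mol, margin 0.5 kcal/mol: enough in at least four of five counted reactions. Here: 8.2 kcal/mol with the median correction, 8.8 kcal/mol by the calculation: 0.6 kcal/mol apart, outside the margin.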